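Student: How high is the barrier of this step, and how much does the number depend on the level at which it is evaluated?

Tutor: Let us begin with the two molecules as drawn. In `[H]/[N:2]=[C:3](/C)N` the carbon C3 is double-bonded to N2, and it also carries a methyl group and an amino group; N2 itself bears one hydrogen. In `[OH:7][CH:9]=[CH2:4]` the methylene end C4 is double-bonded to C9, and C9 carries the hydroxyl group, whose oxygen is O7 and whose hydrogen is H7. The product is `C[C:3](N)([NH2:2])[CH2:4][CH:9]=[O:7]`. Comparing the two sides tells us what has to happen. C3-C4 forms, joining the two molecules. N2-H7 forms, while O7-H7 breaks, so the hydroxyl hydrogen passes to the nitrogen. C4-C9 drops to a single bond, C9-O7 rises to a double bond, giving the aldehyde end, and C3-N2 drops to a single bond. Follow the atoms round: C3, C4, C9, O7, H7, N2 and back to C3. At the saddle point the reacting atoms form a ring of six atoms.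

What does it cost to reach that saddle point? And by how much does the answer move when the same structures are evaluated at another level? To speak of energies we need a convention: barriers are counted from the separated molecules; unless something else is named they are given in electronic energy, in the gas phase, at B3LYP-D3(BJ)/def2-SVP. The saddle point and the minima on both sides were optimised there, and every other level is a single point on those structures.

For the geometry's own level the calculation gives a 6.9 kcal/mol barrier in electronic energy above the separated molecules at B3LYP-D3(BJ)/def2-SVP in the gas phase. Take away the dispersion term and we have a 12.9 kcal/mol barrier in electronic energy above the separated molecules at B3LYP/def2-SVP//B3LYP-D3(BJ)/def2-SVP in the gas phase. Said from the other side, at B3LYP-D3(BJ)/def2-SVP, in electronic energy, the D3(BJ) dispersion term lowers the barrier, counted from the separated molecules, by 5.9 kcal/mol.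

Now to the two levels with the other basis set. The single points of the next level yield a 16.3 kcal/mol barrier in electronic energy above the separated molecules at M06-2X/def2-TZVP//B3LYP-D3(BJ)/def2-SVP in the gas phase. Against the starting value, going from B3LYP-D3(BJ)/def2-SVP to M06-2X/def2-TZVP//B3LYP-D3(BJ)/def2-SVP, in electronic energy in the gas phase, raises the barrier, counted from the separated molecules, by 9.4 kcal/mol. The remaining level returns a 15.4 kcal/mol barrier in electronic energy above the separated molecules at ωB97M-V/def2-TZVP//B3LYP-D3(BJ)/def2-SVP in the gas phase. Here, going from B3LYP-D3(BJ)/def2-SVP to ωB97M-V/def2-TZVP//B3LYP-D3(BJ)/def2-SVP, in electronic energy in the gas phase, raises the barrier, counted from the separated molecules, by 8.5 kcal/mol.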